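In `O=c1o[cH:7][cH:5][cH:8][cH:1]1.CS[C:4]#[C:6]C>>CS[C:4]1=[C:6](C)[C@@H:7]2OC(=O)[C@H:1]1[CH:8]=[CH:5]2`, two bonds have to be made, C1-C4 and C7-C6, and no bond is broken outright. What else has to change? C8-C5 rises to a double bond, while C1-C8 and C5-C7 drop to single bonds. C4-C6 is drawn triple in the alkyne `C[C:6]#[C:4]SC` and double in the product `CS[C:4]1=[C:6](C)[C@H:7]2[CH:5]=[CH:8][C@@H:1]1C(=O)O2`. C4 carries the methylthio group and C6 the methyl group. In the drawn product, C1, C4, C6, C7, C5 and C8 form a ring, and the ring oxygen and the carbonyl carbon of `O=c1[cH:1][cH:8][cH:5][cH:7]o1` bridge C7 and C1.

As drawn, from left to right, this step is a Diels-Alder reaction of a 2-pyrone with an alkyne.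

What has to be known before any barrier is quoted? The structures, to begin with: the saddle point and the minima on both sides were optimised at B3LYP-D3(BJ)/def2-SVP, and every other level here is a single point on that set of structures. How high is the barrier at each level? How large are the differences between levels, and which way do they run? Unless something else is named, an energy here is an electronic energy at B3LYP-D3(BJ)/def2-SVP in the gas phase, and a barrier is counted from the separated molecules.

The step has a 19.5 kcal/mol barrier at B3LYP-D3(BJ)/def2-SVP in the gas phase, in electronic energy, above the separated molecules. What does a second level give on that set of structures? The calculation arrives at a 30.3 kcal/mol barrier at B3LYP/def2-SVP//B3LYP-D3(BJ)/def2-SVP in the gas phase, in electronic energy, above the separated molecules. A third level remains to be asked, and there the step has a 25.5 kcal/mol barrier at M06-2X/def2-TZVP//B3LYP-D3(BJ)/def2-SVP in the gas phase, in electronic energy, above the separated molecules.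

Now the reaction energies, in the same order of levels. The step comes out with a -36.4 kcal/mol reaction energy at B3LYP-D3(BJ)/def2-SVP in the gas phase, in electronic energy, between the separate, relaxed molecules of the two sides. Next stands a -26.0 kcal/mol reaction energy at B3LYP/def2-SVP//B3LYP-D3(BJ)/def2-SVP in the gas phase, in electronic energy, between the separate, relaxed molecules of the two sides. The third entry is a -33.1 kcal/mol reaction energy at M06-2X/def2-TZVP//B3LYP-D3(BJ)/def2-SVP in the gas phase, in electronic energy, between the separate, relaxed molecules of the two sides.

Which way do the barriers differ, and by how much? At B3LYP-D3(BJ)/def2-SVP, in electronic energy, the D3(BJ) dispersion term lowers the barrier, counted from the separated molecules, by 10.8 kcal/mol. For the third level, set against B3LYP-D3(BJ)/def2-SVP, M06-2X/def2-TZVP//B3LYP-D3(BJ)/def2-SVP raises the barrier, counted from the separated molecules, by 6.0 kcal/mol, both in electronic energy in the gas phase.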